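`CC(C)(C)O/[C:8]([CH:11]=[CH2:6])=[CH:7]/[CH:10]=[CH:5]\[CH3:2]>>CC(C)(C)O[C:8](=[CH:11]/[CH3:6])/[CH:7]=[CH:10]\[CH:5]=[CH2:2]`

`O=[N+]([O-])c1cccc(/[C:8]([CH:11]=[CH2:6])=[CH:7]/[CH:10]=[CH:5]\[CH3:2])c1>>O=[N+]([O-])c1cccc([C:8](=[CH:11]/[CH3:6])/[CH:7]=[CH:10]\[CH:5]=[CH2:2])c1`

The two reactions drawn here belong to one class: read from left to right, each is a [1,7]-sigmatropic hydrogen shift.

The same seven-carbon chain runs through the tert-butoxy member and the 3-nitrophenyl member, and the same atoms do the work in both. Read from one end, the chain goes C6, C11, C8, C7, C10, C5, C2. Each reactant is a conjugated triene, with double bonds at C11-C6, C7-C8 and C5-C10, a methylene end at C6 and a methyl group at C2. One hydrogen of that methyl group, H2, changes carbons: H2-C2 breaks and H2-C6 forms. In the same step C11-C6, C7-C8 and C5-C10 each drop to a single bond, and C8-C11, C10-C7 and C2-C5 each rise to a double bond.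

The one change between the two reactions is the group on C8. In the tert-butoxy member a tert-butyl group is joined to C8 through oxygen. In the 3-nitrophenyl member a benzene ring is joined to C8 through a ring carbon, with the nitro group meta to that carbon. C8 stands two bonds from C6 and four bonds from C2, and it swaps its double bond to C7 for one to C11. Each product is again a conjugated triene on the same chain, now with a methyl group at C6, a methylene end at C2 and the varied group on C8.

The zero of both barriers is the reactant at its lowest located minimum; both kinds of energy are computed on one set of geometries, optimised at B3LYP-D3(BJ)/def2-SVP, with the harmonic frequencies from there; the level B3LYP-D3(BJ)/def2-SVP and the gas phase apply to every barrier here; a gap is called only where it is larger than 1.0 kcal/mol; zero-point-corrected means that the zero-point energy of the harmonic vibrations is added to the electronic energy.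

In electronic energy the calculation gives 22.9 kcal/mol for the tert-butoxy member and 21.6 kcal/mol for the 3-nitrophenyl member: the two lie 1.3 kcal/mol apart, and the 3-nitrophenyl member has the lower barrier.

For the tert-butoxy member the barrier in the zero-point-corrected energy is 20.6 kcal/mol, for the 3-nitrophenyl member it is 19.3 kcal/mol: the 3-nitrophenyl member has the lower barrier, by 1.3 kcal/mol.

The tert-butoxy member's barrier moves by -2.3 kcal/mol from electronic energy to the zero-point-corrected energy, the 3-nitrophenyl member's by -2.3 kcal/mol: taken as the 3-nitrophenyl member's barrier less the tert-butoxy member's, the gap is -1.3 kcal/mol before the change and after, the same to the tenth.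

With 164 pairs of 66 reactions of this class counted, a barrier's move has a median size of 2.6 kcal/mol, a gap's move one of 0.1 kcal/mol, and eight of ten gaps move by no more than 0.2 kcal/mol; among the 102 pairs with a called gap in electronic energy the order is the same in the zero-point-corrected energy for 97, the other way round for none and too close to call for 5; the count takes in this pair too.

For a further pair of this class, the gap in electronic energy stands for the gap in the zero-point-corrected energy, give or take 0.2 kcal/mol in eight cases of ten; a barrier by itself moves by 2.6 kcal/mol in the median, at least twice as far as a gap (0.1 kcal/mol); the 0.2 kcal/mol comes from the spread of the gaps' moves and says nothing of the error of the harmonic treatment.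

For this pair the gap's move is 0.0 kcal/mol: within the 0.2 kcal/mol that covers eight cases of ten; the order of the two holds, with the 3-nitrophenyl member the lower in electronic energy as in the zero-point-corrected energy.

How often such an estimate holds was counted on some computed cases of the class; for further cases it may hold less often.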